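At the reactant end two molecules lie side by side, and every bond is still as drawn. One is `COC(=O)[C:3](C(C)=O)=[N+:4]=[N-:5]`, in which C3 carries a methyl ester group and an acetyl group and is joined to N4, which in turn is joined to the terminal N5. N4 bears the formal positive charge and N5 the formal negative one. The other is `C1[CH:1]=[CH:9]1`, a ring of three carbon atoms whose double bond links C1 and C9.

The product is `COC(=O)[C@@:3]1(C(C)=O)[N:4]=[N:5][C@@H:9]2C[C@H:1]12`. Reading it against the starting structures shows what has to happen. C3-C1 forms and N5-C9 forms, so a new ring closes through C3, N4, N5, C9 and C1, fused to the small carbon ring that was already there. C3-N4 drops to a single bond. C1-C9 drops to a single bond as well. The reacting atoms form a ring of five atoms at the transition state.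

That leaves several things open. How high is the barrier? Where on the path does the transition state lie? Do the two new bonds close one after the other, or side by side?

Two conventions are needed for the walk along the path. On the energies, energies are given in electronic energy at B3LYP-D3(BJ)/def2-SVP in the gas phase, unless something else is named, and a barrier is counted from the complex of the two partners. On the bonding, charges are IAO charges and bond orders are Wiberg bond orders in the IAO basis.

What do the two gaps between the partners look like near the start of the stretch? The thing to watch is the pair of contacts, carbon to carbon on one side and nitrogen to carbon on the other. In the calculation, at 24% of the stretch of the path in which the bonds change the electronic energy at B3LYP-D3(BJ)/def2-SVP in the gas phase is 14.1 kcal/mol above the complex of the two partners, with C3-C1 at 2.43 Å (bond order 0.16), N5-C9 at 2.31 Å (0.19).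

Where is the top of the hill? According to the computed path, the transition state lies at 35% of the stretch of the path in which the bonds change. Measured on the bonds themselves, judged by how far the bond changes have come, the transition state is early.

How high is that top? The path's own level yields a barrier in electronic energy above the complex of the two partners at B3LYP-D3(BJ)/def2-SVP in the gas phase that comes to 15.6 kcal/mol. A single-point energy on the same geometries returns a barrier in electronic energy above the complex of the two partners at ωB97M-V/def2-TZVP//B3LYP-D3(BJ)/def2-SVP in the gas phase that comes to 19.2 kcal/mol.

Which of the two new bonds has come further at the saddle point? The bond orders settle this: at the transition state, N5-C9 and C3-C1 are about equally far along.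

Next, look toward the product end, where the five-membered ring of the product is to be read off the same two contacts. The computed structures show that at 96% of the stretch of the path in which the bonds change the electronic energy at B3LYP-D3(BJ)/def2-SVP in the gas phase is 28.4 kcal/mol below the complex of the two partners, with C3-C1 at 1.64 Å (bond order 0.91), N5-C9 at 1.56 Å (0.95).

One question remains, the one on sequence over the whole stretch. The answer from the calculation is that along the path N5-C9 and C3-C1 change together.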